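How high is the barrier of the step `COC(=O)[C:6](/[CH:4]=[N:2]/c1ccccc1Cl)=[N+:9]=[N-:8]>>COC(=O)[c:6]1[cH:4][n:2](-c2ccccc2Cl)[n:8][n:9]1`, and which number does the word barrier stand for? C6 carries the ester group and the diazo group, whose terminal nitrogen is N8. C6 is also joined to C4, which bears one hydrogen and has a double bond to N2. N2 carries the ortho-chlorophenyl ring. N2-N8 forms as the new bond. In the drawn product, C4-C6 gains double-bond character and N2-C4 drops to a single bond. The product holds a five-membered ring. As drawn, from left to right, this step is a ring closure of an alpha-diazoimine to a 1,2,3-triazole.

The forecaster reasoned that the ester would pull electron density away from N8. It reasoned that this nitrogen would then be less willing to form the new bond, but that reasoning is mistaken, since N8 is the electrophile here and accepts the lone pair of N2. A rotation about C4-C6 should be enough to bring N2 to N8, and the forecaster judged that reactive shape easily reached. The forecaster judged that these points should set the barrier. Loss of the diazo group and gain of a triazole conjugated with the ester should make the step strongly downhill.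

One convention applies from here on: unless something else is named, an energy here is an electronic energy at ωB97M-V/def2-TZVP on geometries from B3LYP-D3(BJ)/def2-SVP in the gas phase, and a barrier is counted from the reactant at its lowest located minimum. The calculation gives a barrier of 10.4 kcal/mol in electronic energy above the reactant at its lowest located minimum at ωB97M-V/def2-TZVP//B3LYP-D3(BJ)/def2-SVP in the gas phase. The blind forecast of 20.0 kcal/mol for the barrier in electronic energy above the reactant at its lowest located minimum at ωB97M-V/def2-TZVP//B3LYP-D3(BJ)/def2-SVP in the gas phase came out 9.6 kcal/mol too high.

The kinds of energy come next, beginning with a barrier of 10.1 kcal/mol in electronic energy with zero-point energy above the reactant at its lowest located minimum at ωB97M-V/def2-TZVP//B3LYP-D3(BJ)/def2-SVP in the gas phase. Then comes a barrier of 9.5 kcal/mol in enthalpy above the reactant at its lowest located minimum at ωB97M-V/def2-TZVP//B3LYP-D3(BJ)/def2-SVP in the gas phase. The free energy of activation is the free-energy difference between the saddle point and the reactant, the quantity that enters the rate of the step. The first such figure is a barrier of 10.9 kcal/mol in free energy (harmonic, 1 atm) above the reactant at its lowest located minimum at ωB97M-V/def2-TZVP//B3LYP-D3(BJ)/def2-SVP in the gas phase. A change of standard state brings a barrier of 10.9 kcal/mol in free energy (harmonic, 1 M) above the reactant at its lowest located minimum at ωB97M-V/def2-TZVP//B3LYP-D3(BJ)/def2-SVP in the gas phase. The treatment of the low modes brings a barrier of 10.8 kcal/mol in free energy (low modes after Grimme, 1 atm) above the reactant at its lowest located minimum at ωB97M-V/def2-TZVP//B3LYP-D3(BJ)/def2-SVP in the gas phase, and with both changes the answer is a barrier of 10.8 kcal/mol in free energy (low modes after Grimme, 1 M) above the reactant at its lowest located minimum at ωB97M-V/def2-TZVP//B3LYP-D3(BJ)/def2-SVP in the gas phase.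

The levels are the next question. With the saddle point and the minima on both sides kept as optimised at B3LYP-D3(BJ)/def2-SVP, the barrier in electronic energy above the reactant at its lowest located minimum in the gas phase comes to 7.0 kcal/mol at B3LYP-D3(BJ)/def2-SVP, 12.2 kcal/mol at M06-2X/6-311+G(d,p), 8.9 kcal/mol at PBE0-D3(BJ)/def2-TZVP and 10.4 kcal/mol at ωB97M-V/def2-TZVP. Taken one at a time, in electronic energy in the gas phase, the change from B3LYP-D3(BJ)/def2-SVP to M06-2X/6-311+G(d,p)//B3LYP-D3(BJ)/def2-SVP raises the barrier, counted from the reactant at its lowest located minimum, by 5.2 kcal/mol, and in electronic energy in the gas phase, the change from B3LYP-D3(BJ)/def2-SVP to PBE0-D3(BJ)/def2-TZVP//B3LYP-D3(BJ)/def2-SVP raises the barrier, counted from the reactant at its lowest located minimum, by 1.9 kcal/mol.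

Continuum solvent comes last. Going from the gas phase to a conductor-like polarizable continuum model of acetonitrile at B3LYP-D3(BJ)/def2-SVP, in electronic energy, raises the barrier, counted from the reactant at its lowest located minimum, by 1.2 kcal/mol. Next, going from the gas phase to the SMD (solvation model based on density) continuum model of acetonitrile at B3LYP-D3(BJ)/def2-SVP, in electronic energy, moves the barrier, counted from the reactant at its lowest located minimum, by 0.8 kcal/mol, which counts as about the same. In turn, going from the gas phase to a conductor-like polarizable continuum model of toluene at B3LYP-D3(BJ)/def2-SVP, in electronic energy, moves the barrier, counted from the reactant at its lowest located minimum, by 0.6 kcal/mol, which counts as about the same, and going from the gas phase to the SMD (solvation model based on density) continuum model of toluene at B3LYP-D3(BJ)/def2-SVP, in electronic energy, moves the barrier, counted from the reactant at its lowest located minimum, by 0.1 kcal/mol, which counts as about the same.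

What remains is where the step leads. The path has a -17.4 kcal/mol reaction energy in electronic energy between the minima at the two ends of the path at ωB97M-V/def2-TZVP//B3LYP-D3(BJ)/def2-SVP in the gas phase. The same path shows a -13.0 kcal/mol reaction energy in electronic energy between the minima at the two ends of the path at B3LYP-D3(BJ)/def2-SVP in the gas phase. The step has a -16.7 kcal/mol reaction energy in electronic energy between the separate, relaxed molecules of the two sides at ωB97M-V/def2-TZVP//B3LYP-D3(BJ)/def2-SVP in the gas phase. The blind forecast of -38.0 kcal/mol for the reaction energy in electronic energy between the separate, relaxed molecules of the two sides at ωB97M-V/def2-TZVP//B3LYP-D3(BJ)/def2-SVP in the gas phase came out 21.3 kcal/mol too low.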